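How does this molecule let go of its nitrogen, and what happens to the ring on the carbonyl carbon when it does?

Let us take it slowly and begin with the drawing: `O=[C:6]([N:4]=[N+:9]=[N-:8])[c:2]1cccc(Oc2ccccc2)c1>>[N:8]#[N:9].O=[C:6]=[N:4][c:2]1cccc(Oc2ccccc2)c1`. On the left, C6 is a carbonyl carbon with three neighbours: its oxygen, the ring carbon C2 and the azide nitrogen N4. The azide group runs on from N4 through N9 to N8, with a formal positive charge on N9 and a formal negative charge on N8. C2 belongs to a benzene ring, and at the meta position to C2 that ring carries a phenoxy group. The phenoxy group bears no labels, and none of its bonds changes in the drawing.

On the right stand two molecules. N8 and N9 have left as dinitrogen. The rest is a chain of oxygen, C6 and N4, and the ring now hangs on N4. Lay the two sides next to each other and the bookkeeping comes out. C2-N4 forms. C2-C6 breaks, and N4-N9 breaks as well. C6-N4 rises to a double bond, and N9-N8 rises to a triple bond. So the ring carbon C2 changes its partner from C6 to N4, while N4 gives up N9.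

The step drawn here, read from left to right, is a Curtius rearrangement.

The drawing leaves the course of events open, and that is the heart of your question. Where along the path does the transition state lie? How high is it? Do the bonds change together or one after the other?

To follow them, we need two conventions. Barriers are counted from the minimum at the reactant end of the path; unless something else is named they are given in electronic energy, in the gas phase, at B3LYP-D3(BJ)/def2-SVP. Charges are IAO charges and bond orders are Wiberg bond orders in the IAO basis.

Take a point near the start of the stretch, and look at the distance between C2 and N4 and at the two bonds that the drawing says must break. 2% into the stretch of the path in which the bonds change, the electronic energy at B3LYP-D3(BJ)/def2-SVP in the gas phase stands at 17.0 kcal/mol above the minimum at the reactant end of the path; C2-N4 is 2.36 Å long (bond order 0.02), C2-C6 is 1.52 Å long (0.94), N4-N9 is 1.35 Å long (1.31).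

Next, look for the top of the climb. The transition state comes at 22% of the stretch of the path in which the bonds change. The path carries a barrier in electronic energy above the minimum at the reactant end of the path at B3LYP-D3(BJ)/def2-SVP in the gas phase that comes to 40.8 kcal/mol. Right beside it stands a barrier in electronic energy above the minimum at the reactant end of the path at ωB97M-V/def2-TZVP//B3LYP-D3(BJ)/def2-SVP in the gas phase that comes to 31.7 kcal/mol. Judged by how far the bond changes have come, the transition state is early.

Now set N4-N9 against the other two bonds at that saddle point. How do they stand? At the transition state, C2-N4 is less advanced than N4-N9. N4-N9 is further along than C2-C6 at the transition state.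

And across the whole stretch, in what sequence do the bonds move? Along the path N4-N9 changes before C2-N4. Along the path N4-N9 changes before C2-C6. Where does each of them pass its midpoint? N4-N9 is half changed at 17% of the stretch of the path in which the bonds change. C2-N4 is half changed at 44% of that stretch. C2-C6 is half changed at 44% of that stretch.

What kind of path is this as a whole? The path runs in one stage.

Finally, go to the other edge of the stretch, and look there at what has become of N4 and its neighbours. 100% into the stretch of the path in which the bonds change, the electronic energy at B3LYP-D3(BJ)/def2-SVP in the gas phase stands at 30.3 kcal/mol below the minimum at the reactant end of the path; C2-N4 is 1.44 Å long (bond order 0.96), C2-C6 is 2.14 Å long (0.05), N4-N9 is 2.72 Å long (0.01). The point at 100% of that stretch is not the path's end: its energy stands 17.6 kcal/mol above the minimum at the product end of the path. The step carries a reaction energy in electronic energy between the minima at the two ends of the path at B3LYP-D3(BJ)/def2-SVP in the gas phase that comes to -47.9 kcal/mol. B3LYP-D3(BJ)/def2-SVP puts this step's reaction energy too high: on the same geometries ωB97M-V/def2-TZVP gives -55.7 kcal/mol.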